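In `c1ccc([N+:5](=[CH2:2])[O-:9])cc1.N#CC[CH:1]=[CH2:3]>>N#CC[C@H:1]1[CH2:2][N:5](c2ccccc2)[O:9][CH2:3]1`, a phenyl ring stands on N5 and a cyanomethyl group on C1, and these are the two groups next to the reacting atoms. As drawn, from left to right, this step is a 1,3-dipolar cycloaddition of a nitrone to an alkene.

The nitrone `[CH2:2]=[N+:5]([O-:9])c1ccccc1` contributes three atoms to the new ring: C2, N5 and O9. C2 is a methylene end that carries two hydrogens and nothing else. N5 is joined to C2 by a double bond, to O9 by a single bond, and to the phenyl ring, and it bears the formal positive charge. O9 is terminal and bears the formal negative charge.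

The alkene `[CH2:3]=[CH:1]CC#N` has its double bond between C1 and C3. C3 is a methylene end with two hydrogens. C1 carries one hydrogen and the cyanomethyl group, whose methylene carbon links C1 to the cyano group. The cyano group thus stands one carbon away from C1, and none of its bonds changes.

Two bonds form. C2-C1 joins the methylene end of the nitrone to the substituted carbon of the alkene, and O9-C3 joins the oxygen to the methylene end of the alkene. C2-N5 drops to a single bond, and C1-C3 drops to a single bond.

The product `N#CC[C@@H:1]1[CH2:3][O:9][N:5](c2ccccc2)[CH2:2]1` holds a five-membered ring with nitrogen and oxygen as neighbours, and no formal charge remains. C1 is now a stereocentre that bears the cyanomethyl group.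

Both barriers are electronic energies in the gas phase, counted from the separated molecules, on geometries from B3LYP-D3(BJ)/def2-SVP. The transition state computed for this step is the exo one; the endo one lies lower in energy. This step's barrier reads 11.2 kcal/mol at B3LYP/def2-SVP and 3.7 kcal/mol at B3LYP-D3(BJ)/def2-SVP, a move by -7.5 kcal/mol. In its class, 299 steps computed alike, the same change comes to -8.6 kcal/mol in the median and to between -10.1 kcal/mol and -7.3 kcal/mol in eight of ten: this step lies inside that span. In eight of ten or more of these steps the class's median, added to the barrier at B3LYP/def2-SVP, gave the barrier at B3LYP-D3(BJ)/def2-SVP to within 1.5 kcal/mol: on a next step of the class computed alike allow for that much. This step's own sum, 2.6 kcal/mol, misses its barrier at B3LYP-D3(BJ)/def2-SVP by 1.1 kcal/mol: within the allowance.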